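Question: for the two ketenes of this step, how high is the barrier, how long are the two forming bonds at the transition state, and where on the path does that transition state lie?

The forecaster could see the two structures, the bonds that change, the level and the medium, and it could see no number of the calculation.

The step drawn here, read from left to right, is a [2+2] cycloaddition of two ketenes to a 4-alkylidene beta-lactone (the diketene type).

Partner A is `[O:8]=[C:3]=CC(F)(F)F`, which bears C3 and O8, and partner B is `C[C:1](F)=[C:9]=O`, which bears C1 and C9. The drawing of partner A has C3 in the middle, double-bonded to O8 on one side and to the carbon that carries the trifluoromethyl group on the other. The drawing of partner B has C1 carrying a methyl group and a fluorine, double-bonded to C9, and C9 is in turn double-bonded to its own oxygen. C1-C3 and C9-O8 are the two new bonds. C1-C9 drops to a single bond, and C3-O8 drops to a single bond. The product holds a four-membered ring, and the double bond to the carbon bearing the trifluoromethyl group stays outside that ring.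

From these structures the forecaster reasoned that the central carbon of a ketene should be strongly electrophilic. It thought that the trifluoromethyl group would make C3 even more so by withdrawing density. C1 was expected to be the nucleophilic end, since the methyl group and the lone pairs of the fluorine should push density into it, though that reason is probably mistaken, as C1 owes its nucleophilicity to donation from the oxygen on C9. The forecaster concluded that C1 should make the first contact with C3. The forecaster pictured O8 swinging onto C9 at a later moment, as zwitterionic character would develop. At the transition state C1-C3 should therefore be the shorter forming bond, and C9-O8 should still be long. For the barrier, the forecaster argued that the fluorine on C1 would dampen its nucleophilicity somewhat. The bimolecular step should also lose translational and rotational entropy, and the forecaster reasoned that this loss would add to the free energy cost. The forecaster judged that one forming bond would be largely made at the transition state and that the other would be barely begun. It concluded that the saddle point would be central.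

The geometry comes first. The optimised saddle point has C1-C3 measuring 1.78 Å at the transition state. The forecast of 2.05 Å for C1-C3 is 0.27 Å longer than the calculated value. For the other new bond, the same structure has C9-O8 measuring 2.63 Å. On this second distance, the forecast of 2.50 Å for C9-O8 is 0.13 Å shorter than the calculated value and counts as a hit. As reference points, the product end supplies C1-C3 measuring 1.52 Å at the product end of the path and C9-O8 measuring 1.40 Å.

By bond order is meant the Wiberg bond order in the IAO basis, by charge the IAO charge, at B3LYP-D3(BJ)/def2-SVP. With that meaning fixed, the saddle point carries C1-C3 with a bond order of 0.55 at the transition state and C9-O8 with a bond order of 0.10. The two bonds drawn double in the partners stand at C1-C9 with a bond order of 1.18 and C3-O8 with a bond order of 1.62. Expressed as progress, C1-C3 stands at 58% of its change in bond order, and C9-O8 stands at 10% of its change in bond order. On average the two forming bonds stand at 34% of their change in bond order, and the step has a synchronicity of 0.30 at the transition state. On the position of the saddle point along the reaction coordinate, the blind forecast that the transition state would be central does not hold: the saddle point is early. The path has a single stage.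

The charges come next, atom by atom. The central carbon of partner A has a charge of 0.46 e on C3 at the reactant end of the path and a charge of 0.31 e on C3 at the transition state. The oxygen of that partner has a charge of -0.25 e on O8 at the reactant end of the path and a charge of -0.47 e on O8 at the transition state. In partner B, the carbon bearing the methyl group has a charge of 0.09 e on C1 at the reactant end of the path and a charge of 0.22 e on C1 at the transition state. Its central carbon has a charge of 0.38 e on C9 at the reactant end of the path and a charge of 0.52 e on C9 at the transition state.

What remains is the energy. What follows is free energy (harmonic, 1 atm) at ωB97M-V/def2-TZVP on geometries from B3LYP-D3(BJ)/def2-SVP in the gas phase wherever nothing else is named, with each barrier counted from the separated molecules. For the whole step, the calculation has a reaction energy in free energy (harmonic, 1 atm) between the separate, relaxed molecules of the two sides at ωB97M-V/def2-TZVP//B3LYP-D3(BJ)/def2-SVP in the gas phase that comes to -21.8 kcal/mol. The climb to the saddle point can be taken apart into what each partner pays and what the contact between them returns. The electronic distortion energy of partner A at B3LYP-D3(BJ)/def2-SVP in the gas phase, 22.0 kcal/mol, is larger than that of partner B, 11.5 kcal/mol. The 22.0 kcal/mol of electronic energy to distort partner A, the 11.5 kcal/mol of electronic energy to distort partner B and the electronic interaction energy of -24.8 kcal/mol between them add up to the barrier of 8.7 kcal/mol in electronic energy above the separated molecules at B3LYP-D3(BJ)/def2-SVP in the gas phase. The quantity that the question asks for stands at the end of this account: the step has a 24.4 kcal/mol barrier in free energy (harmonic, 1 atm) above the separated molecules at ωB97M-V/def2-TZVP//B3LYP-D3(BJ)/def2-SVP in the gas phase. The blind forecast of 28.0 kcal/mol for the barrier in free energy (harmonic, 1 atm) above the separated molecules at ωB97M-V/def2-TZVP//B3LYP-D3(BJ)/def2-SVP in the gas phase lies 3.6 kcal/mol over the calculated value.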